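`[N-:2]=[N+:1]=[O:5].C1CC1[CH:8]=[CH2:9]>>C1CC1[C@@H:8]1[N:2]=[N:1][O:5][CH2:9]1`

`[N-:2]=[N+:1]=[O:5].C=CC[CH:8]=[CH2:9]>>C=CC[C@@H:8]1[N:2]=[N:1][O:5][CH2:9]1`

As drawn, from left to right, either reaction is a 1,3-dipolar cycloaddition of nitrous oxide to an alkene.

Same in both: nitrous oxide `[N-:2]=[N+:1]=[O:5]`, a chain of three atoms with N1 in the middle, adds across the alkene's double bond. C9 is the methylene end of that alkene; C8 carries one hydrogen and the group. Two bonds form, O5-C9 and N2-C8. Nothing is drawn as breaking; O5-N1 drops to a single bond and C9-C8 drops to a single bond. The one change is the group on C8: a ring of three carbons in the cyclopropyl member, an allyl group in the allyl member, whose own terminal carbon-carbon double bond stands unreacted as drawn. Either way the group sits directly on a reacting atom, the carbon that takes the new bond to N2. Each product is a neutral ring of five atoms, C8, N2, N1, O5, C9, with a double bond between N1 and N2 and the group still on C8.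

The level B3LYP-D3(BJ)/def2-SVP and the gas phase hold for every barrier here; a gap is called only where it is larger than 1.0 kcal/mol; no structure is optimised anew for the other kind of energy: geometries and harmonic frequencies are those of B3LYP-D3(BJ)/def2-SVP; both members' barriers are counted from the separated molecules; 298.15 K and 1 atm, ideal gas, are the conditions of the free energies; from two separated molecules a barrier in free energy also counts the free motion that is lost when the two move as one at the saddle point, which the electronic energy leaves out.

In electronic energy, the cyclopropyl member has a barrier of 24.8 kcal/mol and the allyl member one of 23.6 kcal/mol, a gap of 1.2 kcal/mol with the allyl member as the lower.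

In free energy the barrier is 36.5 kcal/mol for the cyclopropyl member and 35.1 kcal/mol for the allyl member; between the two lies a gap of 1.4 kcal/mol, the allyl member being the lower.

The barriers move by +11.7 kcal/mol for the cyclopropyl member and by +11.5 kcal/mol for the allyl member between electronic energy and free energy: the gap (the allyl member's barrier less the cyclopropyl member's) goes from -1.2 kcal/mol to -1.4 kcal/mol and so moves by 0.2 kcal/mol.

Among 107 counted pairs that 124 reactions of the class form, a barrier's move has a median size of 12.0 kcal/mol, a gap's move one of 0.3 kcal/mol, and eight of ten gaps move by no more than 0.7 kcal/mol; among the 56 pairs with a called gap in electronic energy the order is the same in free energy for 50, the other way round for none and too close to call for 6; the count holds this pair too.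

For a further pair of this class, the gap in electronic energy carries over to free energy as it is, within 0.7 kcal/mol in eight cases of ten; a barrier by itself moves by 12.0 kcal/mol in the median, at least twice as far as a gap (0.3 kcal/mol); these numbers leave aside how near the harmonic treatment comes to the truth.

This pair's gap moves by 0.2 kcal/mol, within the 0.7 kcal/mol that eight of ten keep; the allyl member has the lower barrier in electronic energy and in free energy alike: the order holds.

How often such an estimate holds was counted on some computed cases of the class; for further cases it may hold less often.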